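What is the barrier of this step, and what margin do I keep on a further step of its kind?

Begin with the drawing: in `C1CC12C[N:7]1[C@@H]2[CH2:6]1>>C1CC12C[NH+:7]1[C@@H]2[CH-:6]1`, the reacting atoms C6 and N7 are directly bonded, N7 carries three carbons, and C6 is a methylene carbon carrying H6 and a second hydrogen. In this step a hydrogen-nitrogen bond forms and a carbon-hydrogen bond breaks; the steps of its class, steps that start from one molecule, taken from two public data sets and computed anew, all share this pattern of bonds between the same elements. Of a structure only the changing bonds, and which of them have an atom in common, decide on membership; 9 non-hydrogen atoms is the largest member's size.

The reactant is a neutral molecule of three rings. A three-membered ring holds N7, C6 and a methine carbon. That methine carbon and N7 also belong to a four-membered ring, completed by a methylene carbon and a quaternary carbon, so the two rings share the bond between N7 and the methine carbon. The quaternary carbon is the spiro atom of a cyclopropane ring whose other two atoms are methylene carbons. Both bond changes involve H6: the C6-H6 bond breaks and the N7-H6 bond forms. In the product, N7 bears the former H6 and a formal positive charge, while C6 bears one hydrogen and a formal negative charge, so the two charges stand on bonded atoms.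

The two barriers told here count from the minimum at the reactant end of the path; in this class one molecule passes through the saddle point; all at B3LYP-D3(BJ)/def2-SVP in the gas phase, the geometries and harmonic frequencies too. No vibration is ever at rest; what all of them keep at absolute zero is the zero-point energy, and its change enters the barrier. In electronic energy the barrier is 65.6 kcal/mol, with zero-point energy 62.2 kcal/mol: this step's correction comes to -3.4 kcal/mol. 197 steps of the class are counted: their median correction is -3.7 kcal/mol, and four of five run from -4.3 kcal/mol to -3.2 kcal/mol; this step's correction lies inside that range. A margin of 0.6 kcal/mol around the electronic barrier less 3.7 kcal/mol took in at least four in five of these steps: keep it for a further step. Checked on this step itself: 61.9 kcal/mol from the rule, 62.2 kcal/mol from the calculation, a distance of 0.3 kcal/mol, inside the margin.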